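Take the reaction as drawn, `COC(=O)[c:7]1oc(=O)[cH:6][cH:4][cH:1]1.CO[C:5]#[C:9]C>>COC(=O)[C@@:7]12OC(=O)[C@@H:6]([CH:4]=[CH:1]1)[C:5](OC)=[C:9]2C`, and read the reacting atoms before anything else. What sits on them? On the pyrone, `COC(=O)[c:7]1[cH:1][cH:4][cH:6]c(=O)o1`, C7 carries a methyl ester group and is also bonded to the ring oxygen. At the other end of the four reacting ring carbons stands C6, which carries one hydrogen and is bonded to the lactone carbonyl carbon. Between them lie C1 and C4, each with one hydrogen and no further group. And the alkyne, `C[C:9]#[C:5]OC`? Both of its carbons are substituted: C5 carries a methoxy group, C9 a methyl group, and neither has a hydrogen.

As drawn, from left to right, this step is a Diels-Alder reaction of a 2-pyrone with an alkyne.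

Now walk through the bonds with me. Which atoms find each other? C6 is joined to C5: the new bond C6-C5 forms. C7 is joined to C9: the new bond C7-C9 forms. You can read that pairing straight off the product. The carbon beside the lactone carbonyl ends up bonded to the carbon with the methoxy group, and the carbon with the ester group ends up bonded to the carbon with the methyl group.

What happens inside the pyrone? C1-C7 drops to a single bond. C6-C4 drops to a single bond. C4-C1 rises to a double bond. On the alkyne side, the triple bond C5-C9 becomes a double bond.

Does anything break? You will find no bond drawn as breaking: the ring oxygen stays on C7, and the carbonyl carbon stays on C6.

What do you have at the end? The product, `COC(=O)[C@:7]12[CH:1]=[CH:4][C@H:6](C(=O)O1)[C:5](OC)=[C:9]2C`, is bicyclic. The atoms C7, C1, C4, C6, C5 and C9 make up a new six-membered carbon ring, and the ring oxygen and the carbonyl carbon span C7 and C6 as a bridge of two atoms. C7 now has four neighbours: the ester carbon, the ring oxygen, C1 and C9. C6 also has four: its hydrogen, the carbonyl carbon, C4 and C5. The new ring holds two double bonds, C4-C1 with its two hydrogens, and C5-C9 with its methoxy and methyl groups.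

Energies are electronic, at B3LYP-D3(BJ)/def2-SVP in the gas phase, counted from the complex of the two partners; how far a bond has come means the share made of its change in Wiberg bond order between the path's two ends. The step has a barrier of 27.6 kcal/mol and a reaction energy of -29.7 kcal/mol. The saddle point has C6-C5 at 2.14 Å (bond order 0.34) and C7-C9 at 2.40 Å (bond order 0.26). At the saddle point the two forming bonds have come 32% of their way on the mean; its class, 234 steps computed alike, has a median of 33%, with eight of ten from 31% to 35%: this step lies at the lower edge of that span, within a point of its end. Halved at the median of their reaction energies, -32.0 kcal/mol, these steps show a median of 32% at the saddle points of the more downhill half and of 34% in the other half: in this class the bonds have come less far at the saddle points of the more downhill steps; this step is of the less downhill half. The 159 classes computed alike, cut in three by their median reaction energies: in the most downhill third (-108.0 kcal/mol to -34.6 kcal/mol) the classes' saddle points lie at a median of 26%, in the middle third at 39%, in the third at the uphill end (-9.5 kcal/mol to +38.3 kcal/mol) at 51%; this step's class, at -32.0 kcal/mol, is of the middle third; for related steps textbooks know this direction, the more downhill the earlier the saddle point, as the Hammond postulate. On a next step of this step's class allow for 2 points to either side of the class's median: eight of ten or more of its steps lie within that; less far the more downhill that next step is.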